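`C[C:9](=[CH:10][CH-:8][N+:1](c1cccc([N+](=O)[O-])c1)=[CH2:3])[CH3:2]`

The bonds to be made and broken are H2-C3, which forms, and H2-C2, which breaks, in the reaction as drawn: `C[C:9](=[CH:10][CH-:8][N+:1](c1cccc([N+](=O)[O-])c1)=[CH2:3])[CH3:2]>>C[C:9](/[CH:10]=[CH:8]\[N:1](c1cccc([N+](=O)[O-])c1)[CH3:3])=[CH2:2]`. As drawn, from left to right, this step is a [1,6] shift of hydrogen from a methyl group, cis to the dipole on the far carbon of the vinyl group, to the methylene end of a vinyl azomethine ylide, giving an N-methyl-1-aminodiene. The reactant is neutral overall and is written with a formal positive charge on N1 and a formal negative charge on C8. N1 carries three groups: C8, a meta-nitrophenyl group, and C3, to which it is joined by a double bond. C3 is the methylene end of the ylide and bears two hydrogens. C8 bears one hydrogen and is joined by a single bond to C10, which bears one hydrogen and is joined by a double bond to C9. C9 carries two methyl groups, and the one built on C2 bears H2. The atoms from C2 to C3 make an open chain of six, running through C9, C10, C8 and N1, and H2 passes from one end of that chain to the other. In the product, C2-C9 rises to a double bond, and C2 is a methylene end bearing two hydrogens. C9-C10 drops to a single bond. C10-C8 rises to a double bond, drawn with C9 and N1 cis, which completes a diene running from C2 to C8. N1-C3 drops to a single bond, and C3, now holding the former H2, is a methyl group on a neutral amine nitrogen. The geometries come from B3LYP-D3(BJ)/def2-SVP; the barriers, electronic energies in the gas phase, count from the reactant at its lowest located minimum. -0.6 kcal/mol: by so much this step's barrier moves from M06-2X/def2-TZVP, 6.3 kcal/mol, to ωB97M-V/def2-TZVP, 5.7 kcal/mol. In its class 127 steps are computed alike, median move -0.6 kcal/mol; the middle eight tenths reach from -1.2 kcal/mol to 0.0 kcal/mol: this step lies inside that span. Take what M06-2X/def2-TZVP gives for the barrier of a next step computed alike, add the class's median, and the result estimates the ωB97M-V/def2-TZVP barrier within an allowance of 0.6 kcal/mol: in eight of ten cases or more a counted step stayed within the allowance. Two distances for this step: 0.6 kcal/mol between its barriers at M06-2X/def2-TZVP and at ωB97M-V/def2-TZVP as they stand, 0.0 kcal/mol once the median is added (5.7 kcal/mol): the latter is within the allowance. The 127 steps counted include this step.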